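`C=C/[CH:1]=[N+:9](\C)[CH2-:4].C[C:6]#[C:7]C(F)(F)F`

What happens to this cycloaddition when the trifluoromethyl group on C7 is replaced by a methoxy group?

Let us begin with the drawing: `C=C/[CH:1]=[N+:9](\C)[CH2-:4].C[C:6]#[C:7]C(F)(F)F>>C=C[C@H:1]1[N:9](C)[CH2:4][C:6](C)=[C:7]1C(F)(F)F`. One reactant, `C=C/[CH:1]=[N+:9](\C)[CH2-:4]`, carries a vinyl group on C1, a methyl group on N9 and a bare methylene end at C4, and it stays the same in both members. The alkyne `C[C:6]#[C:7]C(F)(F)F` has a methyl group on C6 and the trifluoromethyl group on C7. In the methoxy member the alkyne is `CO[C:7]#[C:6]C`, with the methoxy group on C7 and the methyl group still on C6.

Two bonds form, C1-C7 and C4-C6. C1-N9 drops to a single bond, and the triple bond between C6 and C7 becomes a double bond. A ring of five atoms closes through C1, N9, C4, C6 and C7, giving `C=C[C@@H]1C(C(F)(F)F)=C(C)CN1C` in one member and `C=C[C@@H]1C(OC)=C(C)CN1C` in the other. The group that varies thus sits directly on an atom that gains a bond.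

What would one expect from these structures alone? The forecaster reasoned that the ylide should react by giving electrons from its high occupied orbital into the empty orbital of the alkyne. It reasoned that the oxygen lone pair of the methoxy group would push electron density into the triple bond and raise that accepting orbital. The forecaster argued that the trifluoromethyl group should lower the same orbital by induction. The forecaster expected the trifluoromethyl alkyne to have the lower barrier and put a figure on the gap.

Energies are given in electronic energy at ωB97M-V/def2-TZVP//B3LYP-D3(BJ)/def2-SVP in the gas phase, unless something else is named, and a barrier is counted from the separated molecules. On the order of the two members, the blind forecast that the trifluoromethyl member would have the lower barrier holds: the barrier in electronic energy above the separated molecules at ωB97M-V/def2-TZVP//B3LYP-D3(BJ)/def2-SVP in the gas phase for the trifluoromethyl member, -2.7 kcal/mol, is lower than that for the methoxy member, 2.6 kcal/mol. The blind forecast of 5.0 kcal/mol for the gap by which the trifluoromethyl member would lie below the other, both barriers taken in electronic energy above the separated molecules at ωB97M-V/def2-TZVP//B3LYP-D3(BJ)/def2-SVP in the gas phase, came out 0.3 kcal/mol too small, which counts as a hit. Seen from one member to the other, the barrier in electronic energy above the separated molecules at ωB97M-V/def2-TZVP//B3LYP-D3(BJ)/def2-SVP in the gas phase of the methoxy member lies 5.3 kcal/mol above that of the trifluoromethyl member. For comparison, the barrier in electronic energy above the separated molecules at B3LYP-D3(BJ)/def2-SVP in the gas phase for the trifluoromethyl member, -4.9 kcal/mol, is lower than that for the methoxy member, 1.2 kcal/mol.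

Now to the two transition states. Bond orders are Wiberg bond orders in the IAO basis, at B3LYP-D3(BJ)/def2-SVP. The group varies on C7. The next bond to ask about is C1-C7, the one that reaches this atom. Measured by distance, C1-C7 at the transition state of the methoxy member, 2.46 Å, is shorter than that bond at the transition state of the trifluoromethyl member, 2.66 Å. Measured by bond order, the share of its change in bond order that C1-C7 has made at the transition state of the trifluoromethyl member, 12%, is smaller than that at the transition state of the methoxy member, 18%.

The other new bond is C4-C6, on the carbon that carries the methyl group. The two members are about the same in the C4-C6 distance and the share of its change in bond order that C4-C6 has made, all at the transition state. Within each member, the two distances can be set side by side. C4-C6 at the transition state of the trifluoromethyl member, 2.52 Å, is shorter than C1-C7, 2.66 Å. C4-C6 at the transition state of the methoxy member, 2.50 Å, is longer than C1-C7, 2.46 Å. In terms of bond order, at the transition state of the trifluoromethyl member, C4-C6 and C1-C7 are about equally far along, and at the transition state of the methoxy member, C4-C6 and C1-C7 are about equally far along. Placed on the path as a whole, the transition state is early in both members.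

That leaves the end of the step, the closed ring. The reaction energy in electronic energy between the separate, relaxed molecules of the two sides at ωB97M-V/def2-TZVP//B3LYP-D3(BJ)/def2-SVP in the gas phase for the trifluoromethyl member, -87.2 kcal/mol, is higher than that for the methoxy member, -90.4 kcal/mol.

Does the barrier go along with the C1-C7 distance at the transition state?

In this pair the lower barrier in electronic energy above the separated molecules at ωB97M-V/def2-TZVP//B3LYP-D3(BJ)/def2-SVP in the gas phase goes with the longer C1-C7 distance at the transition state.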